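What happens to each atom when this ketene meets this alkyne?

Let us start with the groups on the reacting atoms, as drawn in `Clc1cccc([C:9]([CH:3]=[C:7]=[O:4])=[O:2])c1.C[C:1]#[C:6]C>>C[c:1]1[o:2][c:9](-c2cccc(Cl)c2)[cH:3][c:7](=[O:4])[c:6]1C`. C9 carries a phenyl ring with a chlorine meta to the point of attachment, and C1 and C6 each carry one methyl group. The step drawn here, read from left to right, is a [4+2] cycloaddition of an alpha-oxoketene with an alkyne to a 4H-pyran-4-one.

On the left stand two separate molecules. The first, `[O:4]=[C:7]=[CH:3][C:9](=[O:2])c1cccc(Cl)c1`, has a chain of three carbons: C9 holds O2 as a ketone carbonyl, C3 bears one hydrogen, and C7 is the ketene carbon, with O4 on it. The second, `C[C:1]#[C:6]C`, is a symmetrical alkyne, with C1 and C6 joined by a triple bond. On the right stands a single molecule, `Cc1oc(-c2cccc(Cl)c2)cc(=O)c1C`, which contains a six-membered ring with one oxygen in it.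

Two bonds are new on the product side. O2-C1 is a new bond between the ketone oxygen and one alkyne carbon, and C7-C6 is a new bond between the ketene carbon and the other alkyne carbon. No bond is drawn as broken outright, but the drawing does change along the chain. O2-C9 drops to a single bond, C3-C7 drops to a single bond, and C9-C3 rises to a double bond. C1-C6, a triple bond on the left, is drawn as a double bond on the right. O2 is now the ring oxygen, between C1 and C9, and C7 stands between C3 and C6 as the ring's carbonyl carbon, with O4 on it.

By reaction energy is meant the difference between the separate, relaxed molecules of the two sides; the comparison is of electronic energies in the gas phase; the geometries come from B3LYP-D3(BJ)/def2-SVP and stay the same at both levels. This step's reaction energy reads -61.2 kcal/mol at B3LYP-D3(BJ)/def2-SVP and -53.6 kcal/mol at B3LYP-D3(BJ)/def2-TZVP: a shift of +7.6 kcal/mol. In this class, with 277 steps counted, the shift has a median of +7.7 kcal/mol, eight of ten from +7.0 kcal/mol to +8.8 kcal/mol; this step, one of those counted, lies inside that span. Given a further step of the class, the reaction energy at B3LYP-D3(BJ)/def2-TZVP is estimated as the one at B3LYP-D3(BJ)/def2-SVP plus 7.7 kcal/mol, with a margin of 1.1 kcal/mol, that span's farthest reach from its median; it is the shift's spread that the margin measures: how near either level comes to the true value is another matter. Worked on this step, -61.2 kcal/mol plus 7.7 kcal/mol makes -53.5 kcal/mol; at B3LYP-D3(BJ)/def2-TZVP the calculation gives -53.6 kcal/mol; the difference, 0.1 kcal/mol, is inside the margin.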